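The bonds to be made and broken in `CC(C)(C)[C:2]1=[C:8](Cl)[CH2:5][N:9]=[N:1][CH2:3]1>>CC(C)(C)[C:2]([C:8](Cl)=[CH2:5])=[CH2:3].[N:9]#[N:1]` are C5-N9 and C3-N1 on the breaking side, with C5-C8, C2-C3, N1-N9 and C8-C2 changing their order. The step drawn here, read from left to right, is a retro-Diels-Alder loss of dinitrogen from a 3,6-dihydropyridazine to a diene.

Reading the reactant round its ring for my own reference: it is a ring of six atoms, C2, C8, C5, N9, N1, C3, and back to C2. Four ring atoms are carbon and two are nitrogen, and the two nitrogens are neighbours. C2 and C8 share the ring's carbon-carbon double bond. N9 and N1 share its nitrogen-nitrogen double bond. C5 and C3 are methylene carbons, each with two hydrogens: C5 links C8 to N9, and C3 links N1 to C2. C2 bears a tert-butyl group and C8 bears a chlorine atom, so the two substituents stand on neighbouring ring carbons. N9 and N1 bear no hydrogen and no substituent.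

Now the changes. Two bonds break, C5-N9 and C3-N1, both of them ring bonds from a methylene carbon to a nitrogen. The ring is cut in two places. C5-C8 rises to a double bond, and C2-C3 rises to a double bond. C8-C2 drops to a single bond. N1-N9 rises to a triple bond. The tert-butyl group stays on C2, the chlorine stays on C8, and every carbon-hydrogen bond stays in place.

New in the diene `[CH2:5]=[C:8](Cl)[C:2](=[CH2:3])C(C)(C)C` is an open chain with two carbon-carbon double bonds, with C5 and C3 as its methylene ends; the second product is `N#N`, dinitrogen, bearing nothing further on either atom.

In this class one molecule passes through the saddle point; level, geometries and harmonic frequencies: B3LYP-D3(BJ)/def2-SVP, gas phase; both barriers count from the reactant at its lowest located minimum. Zero-point energy is what a molecule's vibrations keep at absolute zero; a barrier takes in its change from starting point to saddle point. In electronic energy 11.5 kcal/mol, with zero-point energy 9.7 kcal/mol: this reaction's correction comes to -1.8 kcal/mol. 337 reactions of the class are counted: their median correction is -1.8 kcal/mol, and four of five run from -2.0 kcal/mol to -1.6 kcal/mol. A margin of 0.2 kcal/mol around the electronic barrier less 1.8 kcal/mol took in at least four in five of these reactions: keep it for a further reaction. 11.5 kcal/mol less 1.8 kcal/mol leaves 9.7 kcal/mol; computed: 9.7 kcal/mol; the gap, 0.0 kcal/mol, lies inside the margin.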